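The bonds to be made and broken are those of `C[Se@:3](=[O:4])[C@:8]1(C2CCCC2)CC[CH2:5]1>>C[Se:3][OH:4].C1CCC([C:8]2=[CH:5]CC2)C1`. The step drawn here, read from left to right, is a selenoxide syn elimination.

One bond forms in this drawing and two break. H5-O4 is the new bond, while H5-C5 and C8-Se3 are lost. C5-C8, drawn single on the left, rises to a double bond on the right.

The left side is one molecule, `C[Se@](=O)C1(C2CCCC2)CCC1`. Its selenium atom, Se3, carries a methyl group and is drawn with a defined configuration; O4 is doubly bonded to it. C8, the carbon that holds Se3, bears no hydrogen, and its substituent outside the ring is a cyclopentyl group. C5 is a methylene carbon directly bonded to C8, and H5 is one of its two hydrogens. The ring that joins these two carbons is a cyclobutane.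

The right side is two molecules. The first, `C[Se:3][OH:4]`, is a selenenic acid, with the former H5 on O4 and the selenium-oxygen link now drawn single. Its selenium atom has lost its bond to C8 and is drawn with no configuration. The second, `[CH:5]1=[C:8](C2CCCC2)CC1`, is a cyclobutene: C8 is an alkene carbon bearing the cyclopentyl group, and C5 is an alkene carbon with one hydrogen.

In this class one molecule becomes two; everything here is at B3LYP-D3(BJ)/def2-SVP in the gas phase, the geometries and harmonic frequencies too; both reaction energies are differences between the separate, relaxed molecules of the two sides, product side less reactant side; 298.15 K, every species an ideal gas at 1 atm. This step has an electronic reaction energy of 7.4 kcal/mol; in free energy it stands at -9.2 kcal/mol: a correction of -16.6 kcal/mol. One molecule ends as two, so vibration has turned into free motion: the entropy term alone comes to -14.7 kcal/mol; zero-point energy and thermal enthalpy make up the other -1.9 kcal/mol of the correction. Taking every class together, over 8,144 computed steps in which one molecule becomes two, none larger than 24 non-hydrogen atoms, the middle one of the corrections is -15.1 kcal/mol; four in five stay between -17.1 kcal/mol and -13.3 kcal/mol; for a similar step of a class not counted here: take 15.1 kcal/mol off its electronic reaction energy; margin 2.0 kcal/mol. The margin is too narrow for some kinds of splitting, though, which take off about 18 kcal/mol. In this class by itself 106 steps are counted: a median correction of -15.1 kcal/mol, with four in five from -16.4 kcal/mol to -14.1 kcal/mol; the step told here stands under that range. To estimate the reaction energy in free energy of a further step of this class, take 15.1 kcal/mol off its electronic reaction energy and allow 1.3 kcal/mol, that range's farthest reach from its median; both margins are on the correction between the two kinds of energy, neither on the level's own error. On this step, by the count of molecules alone, 7.4 kcal/mol less 15.1 kcal/mol gives -7.7 kcal/mol, 1.5 kcal/mol from the computed -9.2 kcal/mol: inside the count's margin of 2.0 kcal/mol. The class's rule, worked likewise: 7.4 kcal/mol less 15.1 kcal/mol gives -7.7 kcal/mol, 1.5 kcal/mol from the computed -9.2 kcal/mol, outside the class's margin of 1.3 kcal/mol; of the two rules neither lands nearer.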